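`CC(C)/[CH:7]=[S+:3]/[O-:8].c1coc([CH:5]=[CH2:4])c1>>CC(C)[C@@H:7]1[S:3][O:8][C@H:5](c2ccco2)[CH2:4]1`

`CC(C)/[CH:7]=[S+:3]/[O-:8].C1CC1[CH:5]=[CH2:4]>>CC(C)[C@@H:7]1[S:3][O:8][C@H:5](C2CC2)[CH2:4]1`

Read from left to right, both reactions drawn here are of one class: each is a 1,3-dipolar cycloaddition of a sulfine (a thiocarbonyl oxide) to an alkene.

The 2-furyl member and the cyclopropyl member share one sulfine. Its C7 carries an isopropyl group and a hydrogen and is double-bonded to S3, which bears a formal positive charge; S3 is also bonded to O8, which bears a formal negative charge. The partner in each member is an alkene with one substituent: C4 is the methylene end, and C5 carries a hydrogen and the group that varies. The bond changes are the same in both members. Two bonds form, C7-C4 and O8-C5, and no bond breaks. C7-S3 drops to a single bond, and C4-C5 drops to a single bond. The one group that differs sits directly on C5, an atom at which a new bond forms. In the 2-furyl member it is a five-membered furan ring, attached through the ring carbon next to its oxygen; in the cyclopropyl member it is a three-membered all-carbon ring, attached through one of its carbons. Each product is an uncharged five-membered ring running C7, S3, O8, C5, C4 and back to C7. The isopropyl group stays on C7 and the varied group on C5, and both carbons are drawn as stereocentres.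

Two barriers that lie 1.0 kcal/mol or less apart count as too close to call; the geometries come from B3LYP-D3(BJ)/def2-SVP for both levels; every barrier below is an electronic energy in the gas phase; the zero of both barriers is the separated molecules. Each member's transition state is the endo one; the exo paths are not compared here. The 2-furyl member comes to a barrier of 3.0 kcal/mol at B3LYP-D3(BJ)/def2-SVP, the cyclopropyl member to one of 8.1 kcal/mol: the 2-furyl member has the lower one, by 5.1 kcal/mol. For the 2-furyl member the barrier at ωB97M-V/def2-TZVP is 13.9 kcal/mol, for the cyclopropyl member it is 20.1 kcal/mol; between the two lies a gap of 6.2 kcal/mol, the 2-furyl member being the lower. The change from B3LYP-D3(BJ)/def2-SVP to ωB97M-V/def2-TZVP moves the 2-furyl member's barrier by +10.9 kcal/mol and the cyclopropyl member's by +12.0 kcal/mol; the cyclopropyl member's barrier less the 2-furyl member's makes a gap of +5.1 kcal/mol before the change and of +6.2 kcal/mol after, a move of 1.1 kcal/mol. For the 436 pairs counted in this class, which 356 reactions make up, barriers move by 11.6 kcal/mol in the median, gaps by 0.7 kcal/mol, each taken without its sign; in eight of ten pairs the gap moves by 1.1 kcal/mol at most; among the 297 pairs with a called gap at B3LYP-D3(BJ)/def2-SVP the order is the same at ωB97M-V/def2-TZVP for 249, the other way round for none and too close to call for 48; this pair is among those counted. Turning to a further pair of the class, the gap at ωB97M-V/def2-TZVP is usually found within 1.1 kcal/mol of the gap at B3LYP-D3(BJ)/def2-SVP; a single barrier is another matter: its median move, 11.6 kcal/mol, is at least twice the gap's, 0.7 kcal/mol; how true either level is lies outside these numbers. Here the gap moves by 1.1 kcal/mol and so lies within the 1.1 kcal/mol that eight of ten keep; the 2-furyl member has the lower barrier at B3LYP-D3(BJ)/def2-SVP and at ωB97M-V/def2-TZVP alike: the order holds.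

How often such an estimate holds was counted on some computed cases of the class; for further cases it may hold less often.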